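Question: how high is the barrier when `[CH2:4]=[N+:7](C)[N-:1]C(C)=O` adds to `[CH2:2]=[CH:6]C(N)=O` to give `CC(=O)N1[C@H](C(N)=O)CCN1C`, and what does the transition state look like?

The forecaster could see the drawn structures, the list of bonds that change, the level of theory and the medium. It could see no energy, no length and no bond order from the calculation. The drawings say this much. Partner A is `[CH2:4]=[N+:7](C)[N-:1]C(C)=O`, which bears N1, C4 and N7, and partner B is `[CH2:2]=[CH:6]C(N)=O`, which bears C2 and C6. In partner A the nitrogen N1 has a formal negative charge and an acetyl group, N7 has a formal positive charge and a methyl group, and C4 is a methylene end. In partner B the carbon C6 has the amide group and C2 is the methylene end of the alkene. C4-C2 forms and N1-C6 forms, so a five-membered ring closes in the product. C4-N7 drops to a single bond, and C2-C6 drops to a single bond as well.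

From these drawings the forecaster reasoned toward four guesses. It reasoned that the amide group would pull electron density out of the alkene and leave C2 as the site that an attacking atom should seek. The forecaster thought that the acetyl group would spread the negative charge away from N1, so that C4 should be the attacking end of partner A, but it was probably mistaken about C4, since the nucleophilic end of an azomethine imine is the terminal nitrogen, here N1. The forecaster concluded that the contact between C4 and C2 would be the tighter of the two at the saddle point. The contact between N1 and C6 was expected to stay wider, with the amide group on C6 expected to slow the approach. As to the energy, the forecaster judged that a reactive dipole and such an alkene should meet with an easy climb. The forecaster argued that two sigma bonds would be bought with two pi bonds, so that the reaction should release much energy. From that release it inferred that the saddle point would come early, with both new bonds still long.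

Now the calculation, geometry before energy. The optimised saddle point, endo in shape and with the carbonyl group of partner B s-cis to the reacting double bond beside it, has a single imaginary frequency of 282i cm-1, and along the path the bonds change in one stage. In that structure one finds C4-C2 measuring 2.33 Å at the transition state. For this carbon-carbon contact, the forecast of 2.20 Å for C4-C2 came out 0.13 Å too short, which counts as a hit. The other new bond appears as N1-C6 measuring 2.33 Å. The forecast of 2.50 Å for N1-C6 came out 0.17 Å too long. For scale, the finished ring has C4-C2 measuring 1.54 Å at the product end of the path and N1-C6 measuring 1.48 Å.

How far have the bonds come at the saddle point? A convention is needed here: bond orders are Wiberg bond orders in the IAO basis and charges are IAO charges, at B3LYP-D3(BJ)/def2-SVP. On that footing, C4-C2 has covered 27% of the way to its product bond order at the transition state, and N1-C6 has covered 19% of the way to its product bond order. Of the two bonds that give up order, the saddle point keeps a bond order of 1.44 for C4-N7 and a bond order of 1.63 for C2-C6. On average the two forming bonds stand at 23% of their change in bond order. Regarding the place of the saddle point on the path, the blind forecast that the transition state would be early holds: the transition state is early.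

The energies remain, and they too need a convention: unless something else is named, an energy here is an electronic energy at ωB97M-V/def2-TZVP on geometries from B3LYP-D3(BJ)/def2-SVP in the gas phase, and a barrier is counted from the separated molecules. The ring closure comes with a -55.6 kcal/mol reaction energy in electronic energy between the separate, relaxed molecules of the two sides at ωB97M-V/def2-TZVP//B3LYP-D3(BJ)/def2-SVP in the gas phase. The climb can be taken apart at the level of the geometry: the 23.7 kcal/mol of electronic energy to distort partner A, the 4.6 kcal/mol of electronic energy to distort partner B and the electronic interaction energy of -27.5 kcal/mol between them add up to the barrier of 0.8 kcal/mol in electronic energy above the separated molecules at B3LYP-D3(BJ)/def2-SVP in the gas phase. Other functionals on the same structures were also tried, among them one with a barrier in electronic energy above the separated molecules at M06-2X/6-311+G(d,p)//B3LYP-D3(BJ)/def2-SVP in the gas phase that comes to 7.0 kcal/mol. At the reference level the computed result is a barrier in electronic energy above the separated molecules at ωB97M-V/def2-TZVP//B3LYP-D3(BJ)/def2-SVP in the gas phase that comes to 8.0 kcal/mol. On this height, the blind forecast of 11.0 kcal/mol for the barrier in electronic energy above the separated molecules at ωB97M-V/def2-TZVP//B3LYP-D3(BJ)/def2-SVP in the gas phase came out 3.0 kcal/mol too high.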